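`N/[CH:3]=[C:2](/N)C[C:4](=O)[OH:8]`

Amino groups sit on both carbons of the double bond, C3 and C2, and a methylene group on C2 leads to the carboxylic acid carbon C4, which bears the hydroxyl oxygen O8: `N/[CH:3]=[C:2](/N)C[C:4](=O)[OH:8]>>N[C@@H:3]([OH:8])[C@:2]1(N)C[C:4]1=O`. A class here gathers steps in which the same bonds change; in this step a carbon-carbon bond forms, a carbon-oxygen bond forms, a carbon-oxygen bond breaks and a carbon-carbon double bond becomes a single bond; its fellow members are steps that start from one molecule, from a public data set, recomputed here. Of a structure only the changing bonds, and which of them have an atom in common, decide on membership; 10 non-hydrogen atoms is the largest member's size.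

C3 also carries one hydrogen, and C4 a carbonyl oxygen. The reactant is an open chain, and all four reacting atoms lie in this one molecule. C4-C2 forms across the methylene carbon. C4-O8 breaks and C3-O8 forms, and the hydroxyl group thereby changes carbon, from C4 to C3. C2-C3 drops to a single bond. At the saddle point the reacting atoms C2, C3, O8 and C4 make up a ring of four atoms. New in the product is a three-membered carbon ring of C2, C4 and the methylene carbon, with C4 a ketone carbon in that ring. C2, now a ring carbon, bears its amino group and the side carbon C3, and C3 bears amino, hydroxyl and hydrogen, so that both are drawn as stereocentres.

Both barriers are electronic energies in the gas phase, counted from the minimum at the reactant end of the path, on geometries from B3LYP-D3(BJ)/def2-SVP. The barrier of this step: 77.8 kcal/mol at M06-2X/def2-TZVP; 75.4 kcal/mol at ωB97M-V/def2-TZVP; the move, -2.4 kcal/mol. The 125 steps of its class computed alike show -2.7 kcal/mol in the median for that change, eight of ten between -3.8 kcal/mol and -1.8 kcal/mol: this step lies inside that span. For a next step computed alike expect the barrier at ωB97M-V/def2-TZVP within 1.1 kcal/mol of its barrier at M06-2X/def2-TZVP plus the class's median: the sum lay that near in eight of ten or more of the steps counted. Left as it stands, this step's 77.8 kcal/mol at M06-2X/def2-TZVP lies 2.4 kcal/mol from its barrier at ωB97M-V/def2-TZVP; adding the median gives 75.1 kcal/mol and leaves 0.3 kcal/mol: within the allowance. This step is one of the 125 steps counted.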